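Student: Which bonds have to be made and broken in `C[C@:6]12[CH:1]=[CH:2][C@H:8]([O:11][C:10]1=O)[CH:3]=[C:5]2CO>>C[c:6]1[cH:1][cH:2][cH:8][cH:3][c:5]1CO.O=[C:10]=[O:11]`?

Tutor: The bonds that break are C6-C10 and C8-O11, and no bond forms between atoms that stand apart in the reactant. As drawn, from left to right, this step is a retro-Diels-Alder loss of carbon dioxide from the bicyclic adduct of a 2-pyrone and an alkyne. The reactant, `C[C@@:6]12[CH:1]=[CH:2][C@@H:8]([CH:3]=[C:5]1CO)[O:11][C:10]2=O`, is a bicyclic lactone. C6 and C8 are its bridgeheads, and three bridges join them: C1 and C2 with their double bond, C5 and C3 with theirs, and the ester bridge of C10 and O11. C6 carries a methyl group, its neighbour C5 a hydroxymethyl group, C8 one hydrogen, and C10 its carbonyl oxygen. On the product side the ester bridge has become `O=[C:10]=[O:11]`, carbon dioxide, in which O11-C10 rises to a double bond. The other product, `C[c:6]1[cH:1][cH:2][cH:8][cH:3][c:5]1CO`, is a benzyl alcohol: C6, C1, C2, C8, C3 and C5 form a benzene ring, with the methyl group and the hydroxymethyl group on adjacent ring carbons. C6 has four carbon neighbours in the reactant, and C8 has two carbons, an oxygen and a hydrogen. In the product each of them has three neighbours. The energies are electronic, in the gas phase; the two levels differ in how the energy is computed, not in the structures: the geometries are those of B3LYP-D3(BJ)/def2-SVP; by reaction energy is meant the difference between the separate, relaxed molecules of the two sides. This step's reaction energy is -45.0 kcal/mol at M06-2X/def2-TZVP and -42.6 kcal/mol at ωB97M-V/def2-TZVP; that is a shift of +2.4 kcal/mol. For this class (367 counted steps), the shift has its median at +2.7 kcal/mol; +2.4 kcal/mol to +3.2 kcal/mol holds eight of ten; this step, one of those counted, lies at the lower end of that span. Given a further step of the class, add 2.7 kcal/mol to the value at M06-2X/def2-TZVP, and the result estimates that step's reaction energy at ωB97M-V/def2-TZVP, with a margin of 0.5 kcal/mol, as far as that span reaches from the median; the margin tells how well the one level can stand in for the other in this class, not how accurate either is. Applied to this step, the rule turns -45.0 kcal/mol into -42.3 kcal/mol (plus 2.7 kcal/mol), where ωB97M-V/def2-TZVP gives -42.6 kcal/mol, 0.3 kcal/mol away, inside the margin.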